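Start with what sits on the reacting atoms. The diene `COC(=O)[C:4]1=[CH:7][CH:3]=[CH:5]C1` is a five-membered carbon ring, and its two double bonds run from C4 over C7 and C3 to C5. C4 carries the methyl ester group; C5 carries only a hydrogen, and the ring methylene links C4 and C5 at the back. The other molecule, `C=C[CH:6]=[O:8]`, offers its aldehyde end, C6 and O8, while its vinyl group stays on C6 as a bystander.

In the product `C=C[C@@H:6]1[C@:4]2(C(=O)OC)C[C@@H:5]([CH:3]=[CH:7]2)[O:8]1` two bonds are new. C4-C6 forms, which leaves C4 with four carbon neighbours, and C5-O8 forms, which puts the oxygen into the bicyclic skeleton. C4-C7 drops to a single bond, C3-C5 drops to a single bond, and C6-O8 drops to a single bond, while C7-C3 rises to a double bond. At the saddle point the reacting atoms form a ring of six atoms; the approach is exo and the aldehyde partner is s-cis.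

The saddle point and the minima on both sides were optimised at B3LYP-D3(BJ)/def2-SVP, and every other level named below is a single-point energy on those structures. How high is the climb, and how far does the figure depend on the level that is asked? A convention comes before any energy: barriers are counted from the separated molecules; unless something else is named they are given in electronic energy, in the gas phase, at B3LYP-D3(BJ)/def2-SVP.

The shifts come before the barriers themselves. With the older basis set and the plain version of the starting method, going from B3LYP-D3(BJ)/def2-SVP to B3LYP/6-31G(d)//B3LYP-D3(BJ)/def2-SVP, in electronic energy in the gas phase, raises the barrier, counted from the separated molecules, by 9.0 kcal/mol. Turning to the next method name in that same basis set, going from B3LYP-D3(BJ)/def2-SVP to M06-2X/6-31G(d)//B3LYP-D3(BJ)/def2-SVP, in electronic energy in the gas phase, moves the barrier, counted from the separated molecules, by 0.2 kcal/mol, which counts as about the same. With the triple-zeta basis set, going from B3LYP-D3(BJ)/def2-SVP to M06-2X/def2-TZVP//B3LYP-D3(BJ)/def2-SVP, in electronic energy in the gas phase, raises the barrier, counted from the separated molecules, by 3.4 kcal/mol. For the remaining level, going from B3LYP-D3(BJ)/def2-SVP to ωB97X-D/def2-TZVP//B3LYP-D3(BJ)/def2-SVP, in electronic energy in the gas phase, raises the barrier, counted from the separated molecules, by 7.0 kcal/mol.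

Now the heights, in the same order. As a chemist reading a paper meets only one such figure at a time, it helps to see them side by side: keeping the structures of the saddle point and of the minima on both sides as B3LYP-D3(BJ)/def2-SVP gave them, the barrier in electronic energy above the separated molecules in the gas phase is 18.1 kcal/mol at B3LYP-D3(BJ)/def2-SVP, 27.1 kcal/mol at B3LYP/6-31G(d), 18.0 kcal/mol at M06-2X/6-31G(d), 21.5 kcal/mol at M06-2X/def2-TZVP and 25.1 kcal/mol at ωB97X-D/def2-TZVP.

What about the energy of the product against the two starting molecules? The optimisation level returns a reaction energy of -1.8 kcal/mol in electronic energy between the separate, relaxed molecules of the two sides at B3LYP-D3(BJ)/def2-SVP in the gas phase. The second level in the series has a reaction energy of 6.9 kcal/mol in electronic energy between the separate, relaxed molecules of the two sides at B3LYP/6-31G(d)//B3LYP-D3(BJ)/def2-SVP in the gas phase. Next stands a reaction energy of -9.6 kcal/mol in electronic energy between the separate, relaxed molecules of the two sides at M06-2X/6-31G(d)//B3LYP-D3(BJ)/def2-SVP in the gas phase. Then comes a reaction energy of -4.5 kcal/mol in electronic energy between the separate, relaxed molecules of the two sides at M06-2X/def2-TZVP//B3LYP-D3(BJ)/def2-SVP in the gas phase. The series closes with a reaction energy of -1.7 kcal/mol in electronic energy between the separate, relaxed molecules of the two sides at ωB97X-D/def2-TZVP//B3LYP-D3(BJ)/def2-SVP in the gas phase.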